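In `FC(F)[C:1]#[N+:2][CH2-:9].FC(F)(F)[C:8]#[N:7]>>FC(F)[C:1]1=[N:2][CH2:9][N:7]=[C:8]1C(F)(F)F`, a difluoromethyl group sits on C1 and a trifluoromethyl group on C8. C1 is tied by a triple bond to N2, which carries a formal positive charge, and N2 also holds C9, a methylene end with a formal negative charge. C8 is tied by a triple bond to N7, and neither of those two atoms carries a formal charge. As drawn, from left to right, this step is a 1,3-dipolar cycloaddition of a nitrile ylide to a cyano group. Two new bonds form, C1-C8 and C9-N7. The product is a five-membered ring.

How high is the climb to that ring? How much of the answer hangs on the kind of energy quoted, and how much on the method? What does a solvent do to it, and where does the step end up?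

For the figures, unless something else is named, an energy here is an electronic energy at ωB97M-V/def2-TZVP on geometries from B3LYP-D3(BJ)/def2-SVP in the gas phase and a barrier is counted from the complex of the two partners. In the calculation, the two partners have to clear a 5.8 kcal/mol barrier at ωB97M-V/def2-TZVP//B3LYP-D3(BJ)/def2-SVP in the gas phase, in electronic energy, above the complex of the two partners.

Zero-point energy is the vibrational energy a molecule keeps even at absolute zero. With it included, the climb stands at a 6.3 kcal/mol barrier at ωB97M-V/def2-TZVP//B3LYP-D3(BJ)/def2-SVP in the gas phase, in electronic energy with zero-point energy, above the complex of the two partners. The enthalpy count comes out as a 5.3 kcal/mol barrier at ωB97M-V/def2-TZVP//B3LYP-D3(BJ)/def2-SVP in the gas phase, in enthalpy, above the complex of the two partners. Next in line is free energy, where the climb stands at a 9.4 kcal/mol barrier at ωB97M-V/def2-TZVP//B3LYP-D3(BJ)/def2-SVP in the gas phase, in free energy (harmonic, 1 atm), above the complex of the two partners. Treating the low modes differently brings an 8.0 kcal/mol barrier at ωB97M-V/def2-TZVP//B3LYP-D3(BJ)/def2-SVP in the gas phase, in free energy (low modes after Grimme, 1 atm), above the complex of the two partners. Changing the standard state brings a 9.4 kcal/mol barrier at ωB97M-V/def2-TZVP//B3LYP-D3(BJ)/def2-SVP in the gas phase, in free energy (harmonic, 1 M), above the complex of the two partners and an 8.0 kcal/mol barrier at ωB97M-V/def2-TZVP//B3LYP-D3(BJ)/def2-SVP in the gas phase, in free energy (low modes after Grimme, 1 M), above the complex of the two partners.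

The free-energy steps can also be followed at the level that made the geometries. Going from electronic energy to free energy (harmonic, 1 atm) at B3LYP-D3(BJ)/def2-SVP in the gas phase raises the barrier, counted from the complex of the two partners, by 3.6 kcal/mol, and going from electronic energy to free energy (low modes after Grimme, 1 atm) at B3LYP-D3(BJ)/def2-SVP in the gas phase raises the barrier, counted from the complex of the two partners, by 2.2 kcal/mol.

Now keep the structures and swap the method. One set of structures, the saddle point and the minima on both sides as optimised at B3LYP-D3(BJ)/def2-SVP, gives a barrier in electronic energy above the complex of the two partners in the gas phase of 3.5 kcal/mol at B3LYP-D3(BJ)/def2-SVP, 4.6 kcal/mol at B3LYP/6-31G(d), 5.5 kcal/mol at M06-2X/6-311+G(d,p), 5.8 kcal/mol at ωB97X-D/6-311+G(d,p) and 5.8 kcal/mol at ωB97M-V/def2-TZVP. Each method can then be set against the one that made the geometries. First, from B3LYP-D3(BJ)/def2-SVP to B3LYP/6-31G(d)//B3LYP-D3(BJ)/def2-SVP the barrier, counted from the complex of the two partners, rises by 1.1 kcal/mol; both barriers are in electronic energy in the gas phase. Next, from B3LYP-D3(BJ)/def2-SVP to M06-2X/6-311+G(d,p)//B3LYP-D3(BJ)/def2-SVP the barrier, counted from the complex of the two partners, rises by 2.0 kcal/mol; both barriers are in electronic energy in the gas phase. Then, from B3LYP-D3(BJ)/def2-SVP to ωB97X-D/6-311+G(d,p)//B3LYP-D3(BJ)/def2-SVP the barrier, counted from the complex of the two partners, rises by 2.3 kcal/mol; both barriers are in electronic energy in the gas phase.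

Solvent comes in last. Going from the gas phase to a conductor-like polarizable continuum model of acetonitrile at B3LYP-D3(BJ)/def2-SVP, in electronic energy, lowers the barrier, counted from the complex of the two partners, by 1.4 kcal/mol, and going from the gas phase to the SMD (solvation model based on density) continuum model of acetonitrile at B3LYP-D3(BJ)/def2-SVP, in electronic energy, lowers the barrier, counted from the complex of the two partners, by 1.7 kcal/mol. For the second solvent, going from the gas phase to a conductor-like polarizable continuum model of toluene at B3LYP-D3(BJ)/def2-SVP, in electronic energy, moves the barrier, counted from the complex of the two partners, by 0.8 kcal/mol: the two values count as about the same, and going from the gas phase to the SMD (solvation model based on density) continuum model of toluene at B3LYP-D3(BJ)/def2-SVP, in electronic energy, moves the barrier, counted from the complex of the two partners, by 0.7 kcal/mol: the two values count as about the same.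

That leaves the far end of the path, the finished ring. The step shows a -63.2 kcal/mol reaction energy at B3LYP-D3(BJ)/def2-SVP in the gas phase, in electronic energy, between the minima at the two ends of the path. It has a -66.6 kcal/mol reaction energy at ωB97M-V/def2-TZVP//B3LYP-D3(BJ)/def2-SVP in the gas phase, in electronic energy, between the minima at the two ends of the path.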